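I start with the drawing: `CC(=O)[N-:4][N+:2](C)=[CH2:3].COC(=O)OC[C:7]#[CH:5]>>COC(=O)OC[C:7]1=[CH:5][N:4](C(C)=O)[N:2](C)[CH2:3]1`. An acetyl group sits on N4, and N4 carries the negative charge. N2 bears a methyl group and the positive charge. C3 is a methylene end, double-bonded to N2. On the other side, C5 is the terminal carbon of the triple bond and carries one hydrogen. C7 is its inner partner, and it bears a methylene group tied to the oxygen of a methyl carbonate. I commit to the bond changes next. C3-C7 forms. N4-C5 forms. C3-N2 drops to a single bond. The triple bond between C7 and C5 ends as a double bond. The product is a ring of five atoms.

The step drawn here, read from left to right, is a 1,3-dipolar cycloaddition of an azomethine imine to an alkyne.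

How high should the climb be? The forecaster reasoned that the acetyl group would draw electron density away from N4. It expected a less nucleophilic dipole for that reason. The forecaster judged the alkyne nearly neutral because the carbonate oxygen was one carbon removed from the triple bond. With that pairing the forecaster expected a barrier above that of a well-matched dipolar cycloaddition. And how much energy should the step release? The forecaster reasoned that two pi bonds would be traded for two sigma bonds. It thought the dipole would lose its charge separation. The forecaster expected an exothermic step.

Now I need energies. Unless the sentence names something else, read every energy as electronic energy at ωB97M-V/def2-TZVP on geometries from B3LYP-D3(BJ)/def2-SVP in the gas phase and every barrier as measured from the separated molecules. The calculation gives a barrier that comes to 9.6 kcal/mol in electronic energy above the separated molecules at ωB97M-V/def2-TZVP//B3LYP-D3(BJ)/def2-SVP in the gas phase. As to that height, the blind forecast of 19.0 kcal/mol for the barrier in electronic energy above the separated molecules at ωB97M-V/def2-TZVP//B3LYP-D3(BJ)/def2-SVP in the gas phase was 9.4 kcal/mol too high.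

I go through the kinds of energy one at a time. Zero-point energy is the vibrational energy that a molecule keeps even in its lowest state. With that term I arrive at a barrier that comes to 10.8 kcal/mol in electronic energy with zero-point energy above the separated molecules at ωB97M-V/def2-TZVP//B3LYP-D3(BJ)/def2-SVP in the gas phase. Enthalpy comes next, with a barrier that comes to 10.3 kcal/mol in enthalpy above the separated molecules at ωB97M-V/def2-TZVP//B3LYP-D3(BJ)/def2-SVP in the gas phase. Then free energy enters, and I write down a barrier that comes to 24.5 kcal/mol in free energy (harmonic, 1 atm) above the separated molecules at ωB97M-V/def2-TZVP//B3LYP-D3(BJ)/def2-SVP in the gas phase. The low-mode treatment brings a barrier that comes to 24.9 kcal/mol in free energy (low modes after Grimme, 1 atm) above the separated molecules at ωB97M-V/def2-TZVP//B3LYP-D3(BJ)/def2-SVP in the gas phase. The standard state is my final change, giving a barrier that comes to 22.6 kcal/mol in free energy (harmonic, 1 M) above the separated molecules at ωB97M-V/def2-TZVP//B3LYP-D3(BJ)/def2-SVP in the gas phase and a barrier that comes to 23.0 kcal/mol in free energy (low modes after Grimme, 1 M) above the separated molecules at ωB97M-V/def2-TZVP//B3LYP-D3(BJ)/def2-SVP in the gas phase.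

Now the zero of the count. I can start from the separated molecules or from the complex of the two partners. Counted from the complex of the two partners the barrier in electronic energy at B3LYP-D3(BJ)/def2-SVP in the gas phase is 5.5 kcal/mol higher than counted from the separated molecules. Keep basis-set superposition in mind: with a double-zeta basis, partners that sit close use each other's basis functions, so the complex and the saddle point both come out a few kcal/mol too low relative to the separated molecules. I take the complex as my start now. From there I write down a barrier that comes to 12.8 kcal/mol in electronic energy above the complex of the two partners at ωB97M-V/def2-TZVP//B3LYP-D3(BJ)/def2-SVP in the gas phase. In free energy I note a barrier that comes to 17.6 kcal/mol in free energy (harmonic, 1 M) above the complex of the two partners at ωB97M-V/def2-TZVP//B3LYP-D3(BJ)/def2-SVP in the gas phase.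

Where does the step lead? I find a reaction energy of -61.1 kcal/mol in electronic energy between the minima at the two ends of the path at ωB97M-V/def2-TZVP//B3LYP-D3(BJ)/def2-SVP in the gas phase. I also have a reaction energy of -61.0 kcal/mol in electronic energy between the minima at the two ends of the path at B3LYP-D3(BJ)/def2-SVP in the gas phase. The molecules give a reaction energy of -66.8 kcal/mol in electronic energy between the separate, relaxed molecules of the two sides at ωB97M-V/def2-TZVP//B3LYP-D3(BJ)/def2-SVP in the gas phase. The blind forecast of -46.0 kcal/mol for the reaction energy in electronic energy between the separate, relaxed molecules of the two sides at ωB97M-V/def2-TZVP//B3LYP-D3(BJ)/def2-SVP in the gas phase was 20.8 kcal/mol too high.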